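The forecaster could see the structures, the bonds that change and the question asked, and it could see no number from the calculation. The step on the page is `Cn1c2ccc(cc2c(/C=C2\C(=NOC2=O)C)[c:9]1[C:2](=[CH2:4])NCc1ccc(cc1)C)F.F[C:6](F)F>>O=C1/C(C(C)=NO1)=C/c1[c:9](n(c2ccc(cc12)F)C)[C:2](NCc1ccc(C)cc1)[CH2:4][C:6](F)(F)F`. The step is an attack of a carbon radical at the unsubstituted end of a vinyl arene. On the left stand the substrate, with its methylene carbon C4 double-bonded to C2, and the trifluoromethyl radical, centred on C6. C2 carries a nitrogen and is joined to C9, a carbon of the indole ring. On the right C4-C6 is a new bond, C4-C2 has dropped to a single bond, and the radical centre sits on C2.

The forecaster reasoned that this radical would be very electrophilic and very reactive. It reasoned that the nitrogen and the indole ring would make the alkene unusually electron-rich, and that this polar match would help the transition state through partial charge transfer. It expected almost no resistance to attack at the methylene carbon. The forecaster concluded that the transition state would be very early. It expected the polar match to pull the barrier down. It argued that some attraction between the two partners would have to be given up at the transition state, so the barrier could not vanish. For the same reason it expected C4-C6 to stay long at the saddle point, with the methylene carbon only slightly pyramidal.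

Gas-phase electronic energy is meant, counted from the complex of the two partners. The neural network potential OrbMol v2 yielded both geometries and energies.

The calculation puts the step at a barrier of 2.3 kcal/mol. The blind forecast of 1.5 kcal/mol for the barrier ended up 0.8 kcal/mol too low. The step as drawn has a -42.8 kcal/mol reaction energy, from start to end of the path. The barrier is counted from a single conformer and arrangement of the partners, and a lower one may exist.

Now the bonds around the reacting carbons. In the substrate C4-C2 is drawn as a double bond. The optimised structures have C4-C2 of length 1.34 Å at the reactant end, a C4-C2 distance of 1.36 Å at the transition state and a C4-C2 distance of 1.50 Å at the product end of the path. Next door, C2-C9 is drawn as a single bond on both sides of the reaction. The same three structures give C2-C9 of length 1.48 Å at the reactant end of the path, a C2-C9 distance of 1.47 Å at the transition state and a C2-C9 distance of 1.41 Å at the path's end.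

That leaves the bond the whole step is about. The new bond shows C4-C6 of length 1.52 Å at the product end of the path and a C4-C6 distance of 2.60 Å in the transition state. The guess of 2.45 Å for C4-C6 turned out 0.15 Å too short. The potential mimics ωB97M-V/def2-TZVPD.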